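`c1ccc(C/[C:9](=[O+:7]/[O-:3])[CH2:8]c2ccccn2)nc1`

Two methylene groups flank the reacting carbon C9 in the reaction `c1ccc(C/[C:9](=[O+:7]/[O-:3])[CH2:8]c2ccccn2)nc1>>c1ccc(C/[C:9]([O:7][OH:3])=[CH:8]\c2ccccn2)nc1`, and each of them joins C9 to a pyridine ring through the ring carbon next to the ring nitrogen. C9 is doubly bonded to O7, and O7 is singly bonded to the end oxygen O3; the drawing puts a formal positive charge on O7 and a formal negative charge on O3. One of the two methylene carbons is labelled C8: it is bonded to C9, to its pyridine ring and to two hydrogens, one of which is H8. The atoms C8, C9, O7 and O3 form an unbranched chain of four heavy atoms, with the departing hydrogen at one end and its new partner at the other. As drawn, from left to right, this step is a 1,4-shift of a hydrogen from the syn alkyl group of a carbonyl oxide to its end oxygen. One molecule gives one molecule, an isomer of the reactant. The hydrogen that shifts is H8: the H8-C8 bond breaks and the H8-O3 bond forms. In the same step, C8-C9 rises to a double bond and C9-O7 drops to a single bond. The drawn product has no formal charges; what is new in it is a hydroperoxide group on C9, with the former H8 now on O3, and a carbon-carbon double bond at C9, whose partner C8 now bears one hydrogen and its pyridine ring. On geometries from B3LYP-D3(BJ)/def2-SVP throughout: electronic energies in the gas phase, with barriers from the reactant at its lowest located minimum. From B3LYP/def2-SVP to B3LYP-D3(BJ)/def2-SVP this step's barrier goes from 14.7 kcal/mol to 15.4 kcal/mol: by +0.7 kcal/mol. The class's own record, 52 steps computed alike: a median move of +0.2 kcal/mol, eight of ten from -0.6 kcal/mol to +1.9 kcal/mol: this step lies inside that span. In the median the class hardly moves, by +0.2 kcal/mol: what matters is the allowance; for a next step of this class computed alike, add the class's median to its barrier at B3LYP/def2-SVP and allow 1.7 kcal/mol either way for the barrier at B3LYP-D3(BJ)/def2-SVP: of the steps counted, eight of ten or more bear that out. This step itself: 14.7 kcal/mol at B3LYP/def2-SVP against 15.4 kcal/mol at B3LYP-D3(BJ)/def2-SVP, 0.7 kcal/mol apart; with the median added 14.9 kcal/mol, 0.5 kcal/mol apart: within the allowance. This step is itself among the 52 steps counted.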